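We begin at the reactant end of the path, with the two molecules written on the board just as they are drawn. On the left stands the ketene `[CH2:7]=[C:5]=O`, with C5 in the middle, doubly bonded both to its outer oxygen and to the methylene carbon C7. On the right stands `COC(=O)OC[CH:4]=[O:6]`, whose aldehyde group holds the carbon C4 and the oxygen O6. C4 carries a methylene group, and that methylene bears the methyl carbonate group.

Now the other end of the board: `COC(=O)OC[C@@H:4]1[CH2:7][C:5](=O)[O:6]1`. This product has a four-membered ring. Walking round it we meet C4, C7, C5 and O6. C7 has become a ring methylene between C4 and C5, O6 links C5 to C4, and C5 keeps its outer oxygen as a carbonyl group. C4 is drawn as a stereocentre and still bears its side chain.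

Reading the two ends against each other gives the list of changes. Two bonds form, C7-C4 and C5-O6. C7-C5 drops to a single bond, and C4-O6 drops to a single bond as well. The methyl carbonate group stays as drawn.

That leaves three things open. Where on the path does the transition state lie? How high is it? Do the two new bonds change together, or one after the other?

We need a common language for the board. The level is B3LYP-D3(BJ)/def2-SVP in the gas phase and the energies are given in electronic energy, unless something else is named; a barrier is counted from the complex of the two partners. Charges are IAO charges and bond orders are Wiberg bond orders in the IAO basis.

Let us put a finger on the two gaps that must close, one between C7 and C4, the other between C5 and O6. 3% into the stretch of the path in which the bonds change, the electronic energy at B3LYP-D3(BJ)/def2-SVP in the gas phase stands at 12.0 kcal/mol above the complex of the two partners; C7-C4 is 2.61 Å long (bond order 0.05), C5-O6 is 2.25 Å long (0.07).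

Next we move the finger along to the transition state. The transition state comes at 44% of the stretch of the path in which the bonds change, and judged by how far the bond changes have come, the transition state is central.

Then its height. We write down a barrier of 27.5 kcal/mol in electronic energy above the complex of the two partners at B3LYP-D3(BJ)/def2-SVP in the gas phase. Beside it we write a barrier of 30.1 kcal/mol in electronic energy above the complex of the two partners at ωB97M-V/def2-TZVP//B3LYP-D3(BJ)/def2-SVP in the gas phase.

Now we return to the pair of new bonds and look at them at the saddle point. C5-O6 and C7-C4 are about equally far along at the transition state. We can also trace each of the two along the stretch. C7-C4 reaches half of its change at 51% of the stretch of the path in which the bonds change, and C5-O6 reaches half of its change at 48% of that stretch.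

And the shape of the whole profile? The path has a single stage.

Our last stop lies at the product end, and we look at the same two bonds there. 99% into the stretch of the path in which the bonds change, the electronic energy at B3LYP-D3(BJ)/def2-SVP in the gas phase stands at 10.3 kcal/mol below the complex of the two partners; C7-C4 is 1.60 Å long (bond order 0.96), C5-O6 is 1.41 Å long (0.96).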